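A: Let us begin with what the forecaster could see. It had the two drawn sides of the step, `C[CH:7](C/[CH:9]=[N:4]\N)[NH:5][OH:2]>>C[CH:7]1C[CH:9]1[NH:4]N.[O:2]=[NH:5]`, the list of bonds that change, the level and the medium. It had no number from the calculation.

B: Then read me the structures as drawn.

A: The reactant is `C[CH:7](C/[CH:9]=[N:4]\N)[NH:5][OH:2]`. C7 carries a methyl group and the nitrogen N5, and N5 carries the hydroxyl group made of O2 and H2. One methylene group away sits C9, drawn with a double bond to N4, and N4 bears a terminal amino group. On the product side stand `CC1CC1NN` and `N=O`.

B: So which bonds have to go, and which have to come?

A: C7-C9 forms, and with the methylene group between the two carbons a three-membered ring closes. N4-H2 forms. C7-N5 breaks. O2-H2 breaks. Alongside these, C9-N4 drops to a single bond and N5-O2 rises to a double bond. The reacting atoms H2, O2, N5, C7, C9 and N4 make a ring of six atoms at the transition state.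

B: What did the forecaster make of that for the barrier?

A: The forecaster reasoned that the saddle point would have to pay for the small ring while the hydrogen was still in flight. It reasoned that the partial breaking of the carbon-nitrogen bond and of the oxygen-hydrogen bond would add to the cost. With several bonds reorganizing at once, it expected a high barrier.

B: And for the position of the transition state?

A: The forecaster thought that the gain would come from the nitrogen-oxygen bond turning into a double bond and from the new bond of hydrogen to nitrogen. It expected the small ring to consume much of that gain, so that the transition state should lie toward the product side.

B: And the hydrogen itself?

A: The forecaster pictured H2 roughly midway between its two partners. It expected the hydrogen to be somewhat closer to O2 than to N4.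

B: Now the geometry of the saddle point. Where do the four bonds stand?

A: The calculation gives lengths of 2.07 Å for C7-C9 and 1.07 Å for N4-H2 and 2.12 Å for C7-N5 and 1.59 Å for O2-H2 at the transition state. For reference, the hydroxyl bond starts with O2-H2 measuring 0.98 Å at the reactant end of the path, and the new bond to nitrogen ends with N4-H2 measuring 1.02 Å at the product end of the path.

B: How far has each bond changed, by a yardstick other than length?

A: A word on the yardstick: by bond order is meant the Wiberg bond order in the IAO basis, by charge the IAO charge, at B3LYP-D3(BJ)/def2-SVP. For the hydrogen transfer, O2-H2 stands at 82% of its change in bond order at the transition state, and N4-H2 stands at 82% of its change in bond order. For the carbon skeleton, C7-N5 stands at 57% of its change in bond order, and C7-C9 stands at 36% of its change in bond order.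

B: Is there a sequence along the path?

A: The calculation finds that the path has a single stage. Within it, along the path N4-H2 changes before C7-C9, and along the path C7-C9 lags behind O2-H2.

B: And over all four bonds?

A: By the calculation, on average the four forming and breaking bonds stand at 64% of their change in bond order at the transition state.

B: Then the energies. Under which convention?

A: For all that comes now, the level is ωB97M-V/def2-TZVP//B3LYP-D3(BJ)/def2-SVP in the gas phase and the energies are given in electronic energy, unless something else is named; a barrier is counted from the minimum at the reactant end of the path. The calculation gives a barrier of 69.1 kcal/mol in electronic energy above the minimum at the reactant end of the path at ωB97M-V/def2-TZVP//B3LYP-D3(BJ)/def2-SVP in the gas phase.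

B: Do the other functionals put the same saddle point elsewhere?

A: According to the calculation, the same saddle point gives a barrier in electronic energy above the minimum at the reactant end of the path in the gas phase of 60.7 kcal/mol at B3LYP-D3(BJ)/def2-SVP, 70.2 kcal/mol at M06-2X/def2-TZVP and 69.1 kcal/mol at ωB97M-V/def2-TZVP.

B: And the far end of the path?

A: There the calculation gives a reaction energy of 42.3 kcal/mol in electronic energy between the minima at the two ends of the path at ωB97M-V/def2-TZVP//B3LYP-D3(BJ)/def2-SVP in the gas phase.

B: Then take the forecast item by item. The barrier?

A: On the barrier, the blind forecast of 48.0 kcal/mol for the barrier in electronic energy above the minimum at the reactant end of the path at ωB97M-V/def2-TZVP//B3LYP-D3(BJ)/def2-SVP in the gas phase came out 21.1 kcal/mol too low.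

B: The position of the transition state?

A: On the position, the blind forecast that the transition state would be late holds: the transition state is late.

B: The new bond to nitrogen?

A: On that length, the blind forecast of 1.30 Å for N4-H2 at the transition state came out 0.23 Å too long.

B: And the hydroxyl bond?

A: On that length, the forecast of 1.25 Å for O2-H2 came out 0.34 Å too short.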